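`O=c1o[cH:2][cH:5][cH:4][cH:1]1.O=[N+]([O-])c1ccc([C:7]#[CH:3])cc1`

Start with what sits on the reacting carbons. In the six-membered ring ester, C1 stands next to the carbonyl carbon and C2 is bonded to the ring oxygen. On the alkyne, C3 is the bare end with its hydrogen, and C7 carries a benzene ring with a nitro group opposite the alkyne. The reaction as drawn is `O=c1o[cH:2][cH:5][cH:4][cH:1]1.O=[N+]([O-])c1ccc([C:7]#[CH:3])cc1>>O=C1O[C@@H:2]2[CH:5]=[CH:4][C@H:1]1[CH:3]=[C:7]2c1ccc([N+](=O)[O-])cc1`. The step drawn here, read from left to right, is a Diels-Alder reaction of a 2-pyrone with an alkyne.

Two new bonds form, C1-C3 and C2-C7. C4-C5 gains double-bond character, while C1-C4 and C5-C2 drop to single bonds. C3-C7 is drawn triple on the left and double on the right.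

The forecaster reasoned that the nitro group should pull electron density out of the triple bond and lower the barrier. The forecaster judged that the ring would give up only a small stabilisation on reacting. The forecaster argued that an alkyne should be a poorer dienophile than an alkene because its linear unit would have to bend. It reasoned that the lactone diene should not be especially electron-rich.

For the whole step, the forecaster expected two new carbon-carbon bonds in place of two pi bonds to pay strongly. It reasoned that the bridged product should give some of that back, and, mistakenly, that an alkyne should release less pi energy than an alkene partner, when an alkyne generally releases more. It assumed that the lost ring stabilisation would cost a further share.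

Barriers are counted from the separated molecules; unless something else is named they are given in electronic energy, in the gas phase, at ωB97M-V/def2-TZVP//B3LYP-D3(BJ)/def2-SVP. The calculation gives a barrier in electronic energy above the separated molecules at ωB97M-V/def2-TZVP//B3LYP-D3(BJ)/def2-SVP in the gas phase that comes to 23.4 kcal/mol. The blind forecast of 26.0 kcal/mol for the barrier in electronic energy above the separated molecules at ωB97M-V/def2-TZVP//B3LYP-D3(BJ)/def2-SVP in the gas phase was 2.6 kcal/mol too high.

That is only the bare electronic energy, and other kinds of energy can be quoted for the same saddle point. Zero-point energy is the vibrational energy that a molecule keeps even at absolute zero. With that term included, the step has a barrier in electronic energy with zero-point energy above the separated molecules at ωB97M-V/def2-TZVP//B3LYP-D3(BJ)/def2-SVP in the gas phase that comes to 24.0 kcal/mol. Enthalpy brings a barrier in enthalpy above the separated molecules at ωB97M-V/def2-TZVP//B3LYP-D3(BJ)/def2-SVP in the gas phase that comes to 23.7 kcal/mol. Free energy comes next, with a barrier in free energy (harmonic, 1 atm) above the separated molecules at ωB97M-V/def2-TZVP//B3LYP-D3(BJ)/def2-SVP in the gas phase that comes to 36.1 kcal/mol. The treatment of the low modes brings a barrier in free energy (low modes after Grimme, 1 atm) above the separated molecules at ωB97M-V/def2-TZVP//B3LYP-D3(BJ)/def2-SVP in the gas phase that comes to 37.4 kcal/mol. The change of standard state brings a barrier in free energy (harmonic, 1 M) above the separated molecules at ωB97M-V/def2-TZVP//B3LYP-D3(BJ)/def2-SVP in the gas phase that comes to 34.2 kcal/mol and a barrier in free energy (low modes after Grimme, 1 M) above the separated molecules at ωB97M-V/def2-TZVP//B3LYP-D3(BJ)/def2-SVP in the gas phase that comes to 35.5 kcal/mol.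

Next comes the starting point of the count. The other zero is the complex of the two partners, the minimum at the reactant end of the path. From that minimum, the step shows a barrier in electronic energy above the complex of the two partners at ωB97M-V/def2-TZVP//B3LYP-D3(BJ)/def2-SVP in the gas phase that comes to 29.0 kcal/mol. In free energy, the same start has a barrier in free energy (low modes after Grimme, 1 M) above the complex of the two partners at ωB97M-V/def2-TZVP//B3LYP-D3(BJ)/def2-SVP in the gas phase that comes to 30.3 kcal/mol.

Now for where the step leads. The step has a -38.6 kcal/mol reaction energy in electronic energy between the separate, relaxed molecules of the two sides at ωB97M-V/def2-TZVP//B3LYP-D3(BJ)/def2-SVP in the gas phase. The blind forecast of -21.0 kcal/mol for the reaction energy in electronic energy between the separate, relaxed molecules of the two sides at ωB97M-V/def2-TZVP//B3LYP-D3(BJ)/def2-SVP in the gas phase was 17.6 kcal/mol too high. The path shows a -33.0 kcal/mol reaction energy in electronic energy between the minima at the two ends of the path at ωB97M-V/def2-TZVP//B3LYP-D3(BJ)/def2-SVP in the gas phase. The same path has a -28.6 kcal/mol reaction energy in electronic energy between the minima at the two ends of the path at B3LYP-D3(BJ)/def2-SVP in the gas phase.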